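The substrate is an allyl vinyl sulfide whose vinyl carbon next to sulfur also carries a difluoromethyl group; the product is a thioketone with a butenyl chain on one side and the difluoromethyl group on the other. The labelled reaction is `FC(F)[C:9]([S:8][CH2:1][CH:6]=[CH2:5])=[CH2:2]>>FC(F)[C:9](=[S:8])[CH2:2][CH2:5][CH:6]=[CH2:1]`. One bond forms, C2-C5, and one bond breaks, S8-C1, and the reacting atoms close a ring of six atoms at the transition state, in a boat shape.

Atom by atom, the IAO charge, at B3LYP-D3(BJ)/def2-SVP, in e at the reactant end of the path, then at the transition state, then at the product end: C2 -0.26, -0.25, -0.25; C9 -0.13, -0.14, -0.07; S8 0.10, -0.04, -0.01; C1 -0.30, -0.25, -0.29; C6 -0.12, -0.12, -0.12; C5 -0.28, -0.24, -0.23. S8 is the sulfur that links the allyl methylene group to the substituted vinyl carbon, and in the calculation the largest shift toward negative charge among the labelled atoms on the way to the transition state is S8's: 0.14 e. Most of the shift in charge on the labelled atoms is done by the transition state.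

Once more in the order reactant end of the path, transition state, product end, the bonds that change have these Wiberg orders (IAO basis, at B3LYP-D3(BJ)/def2-SVP): C2-C5 0.00, 0.40, 0.97; S8-C1 0.95, 0.40, 0.00; C9-S8 1.01, 1.40, 1.88; C1-C6 1.05, 1.48, 1.97; C2-C9 1.92, 1.47, 1.03; C6-C5 1.95, 1.45, 1.03. S8-C1 joins the sulfur to the allyl methylene carbon, while C2-C5 joins the two terminal methylene carbons of the vinyl and allyl groups; by the computed orders, at the transition state S8-C1, which breaks, has gone through 58% of its change in bond order, the most among the bonds that form or break, and C2-C5, which forms, through 41%, the least. In the mode that belongs to the single imaginary frequency of 376i cm-1 at the transition state, C2-C5 has the largest share of the stretching of the two forming and breaking bonds: 74%. S8 is one of the labelled atoms named above at which two of the changing bonds end, in its case the bond to the allyl carbon and the bond to the vinyl carbon that is drawn as a thiocarbonyl group in the product. The Wiberg orders of an atom's own changing bonds, summed at the reactant end of the path, then at the transition state, then at the product end: S8 (S8-C1 and C9-S8): 1.96, 1.80, 1.88, with a value at the transition state that is neither its lowest nor its highest by as much as 0.10. For the passage of the allyl vinyl sulfide through this boat-shaped ring of six atoms the calculation gives a 28.8 kcal/mol barrier in electronic energy above the reactant at its lowest located minimum at ωB97M-V/def2-TZVP//B3LYP-D3(BJ)/def2-SVP in the gas phase.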